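A methoxy group and a methylene end sit on one carbon, a dimethylamino group and a hydrogen sit on the other, and a nitrogen links the two carbons: `C=[C:5](/[N:3]=[CH:7]/N(C)C)[O:9]C>>C=[C:5]=[N:3][CH:7](N(C)C)[O:9]C`. Sorted by what happens to the bonds, this step stands with steps that start from one molecule, from a public data set, recomputed at one level, in which likewise a carbon-oxygen bond forms, a carbon-oxygen bond breaks, a carbon-nitrogen single bond becomes a double bond and a carbon-nitrogen double bond becomes a single bond. Of a structure only the changing bonds, and which of them have an atom in common, decide on membership; 9 non-hydrogen atoms is the largest member's size.

The reactant is one open-chain molecule, an amidine with an enol ether carbon on its nitrogen N3. C5 holds the methylene end through a double bond, and it holds the methoxy oxygen O9 and N3 through single bonds. N3 is joined to C7 by a double bond, and C7 also bears one hydrogen and the dimethylamino nitrogen. O9 carries its methyl group and starts out bonded to C5 alone, with C7 two bonds away from C5 through N3. In the step, C5-O9 breaks and C7-O9 forms. C7-N3 drops to a single bond, and C5-N3 rises to a double bond. At the saddle point C5, N3, C7 and O9 form a ring of four atoms. New in the product is a run of two double bonds from the methylene end through C5 to N3, and a C7 with single bonds to N3, O9, the dimethylamino nitrogen and its hydrogen.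

Both barriers count from the minimum at the reactant end of the path, at B3LYP-D3(BJ)/def2-SVP in the gas phase, with geometries and harmonic frequencies of that level; in this class one molecule passes through the saddle point. The energy that vibrations keep at absolute zero, the zero-point energy, differs between starting point and saddle point: that difference is added to the electronic barrier. In electronic energy the barrier is 62.3 kcal/mol, with zero-point energy 59.7 kcal/mol: this step's correction comes to -2.6 kcal/mol. Counted over 66 of the class's steps, the correction has a median of -2.2 kcal/mol; the middle four fifths reach from -2.8 kcal/mol to -1.3 kcal/mol; the step told here lies inside that range. Taking 2.2 kcal/mol off the electronic barrier of each of these steps gave the one with zero-point energy to within 0.9 kcal/mol in at least four cases in five: the margin to keep. The rule's answer for this step is 60.1 kcal/mol, the calculated barrier 59.7 kcal/mol; they part by 0.4 kcal/mol: inside the margin.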